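The bonds to be made in `C=C[C:5]#[N+:3][O-:4].COc1ccc(S(=O)(=O)[C:9]#[N:8])cc1>>C=C[c:5]1[n:3][o:4][c:9](S(=O)(=O)c2ccc(OC)cc2)[n:8]1` are C5-N8 and O4-C9, and no bond is drawn as breaking outright. As drawn, from left to right, this step is a 1,3-dipolar cycloaddition of a nitrile oxide to a cyano group. The nitrile oxide, `C=C[C:5]#[N+:3][O-:4]`, has a chain of three atoms, C5, N3 and O4, with C5 triply bonded to N3, a formal positive charge on N3 and a formal negative charge on O4. C5 carries a vinyl group. O4 is terminal and is bonded to N3 alone. The other molecule, `COc1ccc(S(=O)(=O)[C:9]#[N:8])cc1`, has its reacting pair of atoms in the cyano group, with C9 triply bonded to N8. N8 is terminal, and C9 is joined to the sulfur of a sulfonyl group. That sulfur also holds two oxygens and a benzene ring, and the ring position para to the sulfur carries a methoxy group. In the product, `C=C[c:5]1[n:3][o:4][c:9](S(=O)(=O)c2ccc(OC)cc2)[n:8]1`, a five-membered ring closes through C5, N3, O4, C9 and N8, holding two carbons, two nitrogens and one oxygen. The formal charges on N3 and O4 are gone, C5-N3 and N8-C9 are drawn as ring bonds in place of triple bonds, C5 bears the vinyl group and C9 bears the sulfonyl group. Electronic energies in the gas phase, barriers from the separated molecules; both levels on geometries from B3LYP-D3(BJ)/def2-SVP. 5.4 kcal/mol at B3LYP-D3(BJ)/def2-SVP, 9.0 kcal/mol at B3LYP-D3(BJ)/def2-TZVP: this step's barrier moves by +3.6 kcal/mol between the two. The median move among 67 steps of its class computed alike is +2.6 kcal/mol; eight of ten are found in the span from +1.9 kcal/mol to +3.4 kcal/mol: this step lies over the upper end of that span. Take what B3LYP-D3(BJ)/def2-SVP gives for the barrier of a next step computed alike, add the class's median, and the result estimates the B3LYP-D3(BJ)/def2-TZVP barrier within an allowance of 0.8 kcal/mol: no fewer than eight of ten counted steps lay within the allowance. With nothing added this step's barrier at B3LYP-D3(BJ)/def2-SVP lies 3.6 kcal/mol from the one at B3LYP-D3(BJ)/def2-TZVP; the class's median brings it to 8.0 kcal/mol, which is 1.0 kcal/mol off: outside the allowance. None of the 67 steps counted is this step.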